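How do these two ketenes join, and how far does the barrier of this step depend on the calculation behind it?

Begin with what the two structures carry at their reacting atoms. In `CC(C)[C:1](C)=[C:7]=O`, C1 bears an isopropyl group and a methyl group and is double-bonded to C7, the central ketene carbon, which also carries a doubly bonded oxygen. In `CO[C:6](C)=[C:3]=O`, C6 bears a methoxy group and a methyl group and is double-bonded to C3, the central ketene carbon of this molecule, again with a doubly bonded oxygen. Written as a whole, the reaction is `CC(C)[C:1](C)=[C:7]=O.CO[C:6](C)=[C:3]=O>>CO[C@:6]1(C)[C:7](=O)[C@:1](C)(C(C)C)[C:3]1=O`. The step drawn here, read from left to right, is a [2+2] cycloaddition of two ketenes to a cyclobutane-1,3-dione.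

Take the four reacting carbons in turn. C1 and C6 are the substituted ketene ends, and each carries two groups besides its double bond. C7 and C3 are each bonded to two atoms as drawn: one carbon and one oxygen. The pairing runs crosswise between the molecules: the isopropyl-bearing C1 is joined to C3, and the methoxy-bearing C6 is joined to C7. So two bonds form, C1-C3 and C7-C6, each linking one molecule to the other. Inside the molecules, C1-C7 drops to a single bond, and C6-C3 drops to a single bond.

What is new in the product is a ring of four carbons, in the order C1, C7, C6, C3. C7 and C3 stand opposite each other as its two carbonyl carbons, and the drawn structure carries stereo marks at C1 and C6.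

Both barriers are electronic energies in the gas phase, counted from the separated molecules, on geometries from B3LYP-D3(BJ)/def2-SVP. Between B3LYP-D3(BJ)/def2-SVP and B3LYP-D3(BJ)/def2-TZVP this step's barrier moves by +4.1 kcal/mol: from 5.7 kcal/mol to 9.8 kcal/mol. Eight of ten of the 99 steps of its class computed alike show a move between +1.7 kcal/mol and +4.0 kcal/mol, with a median of +3.0 kcal/mol: this step lies over the upper end of that span. The barrier at B3LYP-D3(BJ)/def2-SVP with the class's median added came within 1.3 kcal/mol of the barrier at B3LYP-D3(BJ)/def2-TZVP in eight of ten or more of these steps: allow for as much on a next step of the class. For this step the sum is 8.7 kcal/mol and the barrier at B3LYP-D3(BJ)/def2-TZVP 9.8 kcal/mol: 1.1 kcal/mol apart, within the allowance; the allowance is the longer of the span's two sides, so a step beyond the span's nearer end can still lie within the allowance; taken as it is, the barrier at B3LYP-D3(BJ)/def2-SVP misses that at B3LYP-D3(BJ)/def2-TZVP by 4.1 kcal/mol; this step is itself among the 99 steps counted.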